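A forecaster facing this step could see the structures, the bonds that change, the level and the medium; it could see no number of the calculation. The reaction as drawn is `[H]/N=[CH:6]/[CH2:7][NH2:8].[H]/[N:4]=[CH:1]/NC>>[NH:8]=[CH2:7].[H]/N=[CH:6]/[CH:1](NC)[NH2:4]`. Partner A is `[H]/N=[CH:6]/[CH2:7][NH2:8]`, which bears H8, C6, C7 and N8, and partner B is `[H]/[N:4]=[CH:1]/NC`, which bears C1 and N4. In partner A, C7 is a methylene carbon that joins the amino nitrogen N8 to C6, and C6 carries a carbon-nitrogen double bond. In partner B, C1 carries a double bond to N4 and a methylamino group. Reading the two sides against each other, C7-C6 breaks and C1-C6 forms, and N8-H8 breaks and N4-H8 forms. C7-N8 rises to a double bond and C1-N4 drops to a single bond. The reacting atoms form a ring of six atoms at the transition state: H8, N8, C7, C6, C1 and N4.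

The forecaster pictured a closed loop of electron pairs around this ring, with nothing charged and no intermediate. It mistook the migrating group, which is the unsaturated imine unit at C6, for a saturated carbon fragment, and reasoned that such a transfer would be demanding. The forecaster reasoned that C7-C6 would have to stretch far before N8 could compensate with its new double bond. It thought that the amidine would give up some conjugative stabilization as C1 went from trigonal to tetrahedral. From these costs the forecaster inferred a figure for the barrier. The forecaster expected the reaction to be close to thermoneutral and slightly uphill, and it inferred a central saddle point from that. The forecaster pictured C7-C6 at the saddle point as elongated but still present. It expected H8 to sit close to midway between N8 and N4, and it guessed N4-H8 accordingly.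

For the energies, the level is B3LYP-D3(BJ)/def2-SVP in the gas phase and the energies are given in electronic energy, unless something else is named; a barrier is counted from the separated molecules. The climb appears in the calculation as a barrier in electronic energy above the separated molecules at ωB97M-V/def2-TZVP//B3LYP-D3(BJ)/def2-SVP in the gas phase that comes to 67.7 kcal/mol. Alongside it stands a barrier in electronic energy above the separated molecules at M06-2X/def2-TZVP//B3LYP-D3(BJ)/def2-SVP in the gas phase that comes to 66.1 kcal/mol. The third figure is a barrier in electronic energy above the separated molecules at B3LYP-D3(BJ)/def2-SVP in the gas phase that comes to 57.2 kcal/mol. The blind forecast of 42.0 kcal/mol for the barrier in electronic energy above the separated molecules at B3LYP-D3(BJ)/def2-SVP in the gas phase was 15.2 kcal/mol too low.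

The geometry of the saddle point comes next. The path has a single stage. The breaking carbon-carbon bond goes from C7-C6 measuring 1.51 Å at the reactant end of the path to C7-C6 measuring 2.04 Å at the transition state. The forecast of 2.10 Å for C7-C6 was 0.06 Å too long, which counts as a hit. The moving hydrogen has N4-H8 measuring 1.03 Å at the product end of the path set beside N4-H8 measuring 1.07 Å at the transition state. The forecast of 1.30 Å for N4-H8 was 0.23 Å too long. Its old bond to nitrogen goes from N8-H8 measuring 1.03 Å at the reactant end of the path to N8-H8 measuring 1.72 Å at the transition state. The new carbon-carbon contact stands at C1-C6 measuring 2.19 Å, on its way to C1-C6 measuring 1.52 Å at the product end of the path.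

Electronic structure adds a further layer, and the charges are IAO charges and the bond orders are of Wiberg's kind, in the IAO basis. Between the partners, the gap from the HOMO of partner B to the LUMO of partner A at B3LYP-D3(BJ)/def2-SVP, 6.0 eV, is smaller than the gap from the HOMO of partner A to the LUMO of partner B at B3LYP-D3(BJ)/def2-SVP, 7.6 eV. At the saddle point, partner A has taken up 0.21 e of charge at the transition state, and partner B has given up 0.21 e of charge at the transition state. The two carbon-nitrogen bonds of the ring show a bond order of 1.58 for C7-N8 at the transition state and a bond order of 1.29 for C1-N4.

How far have the four forming and breaking bonds come? C1-C6 has covered 34% of the way to its product bond order, and C7-C6 has covered 58% of the way to its product bond order. N4-H8 has covered 86% of the way to its product bond order, and N8-H8 has covered 88% of the way to its product bond order. Along the path N8-H8 and N4-H8 change together. On average the four forming and breaking bonds stand at 66% of their change in bond order at the transition state. On the look of the saddle point as a whole, the blind forecast that the transition state would be central does not hold: the saddle point is late.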